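Student: Several numbers can all be called the barrier of this step, so which one do I quote?

Tutor: Start from the structures, `CC(C)(C)Oc1cc2[c:1]([C:9](=[O:6])[O-:3])[n:10][o:8][c:5]2cc1F>>CC(C)(C)Oc1cc([C:1]#[N:10])[c:5]([O-:8])cc1F.[C:9](=[O:6])=[O:3]`. C1 carries the carboxylate group through C9, and C1 is also bonded to N10 of the ring. N10 is joined to O8, and O8 sits on C5 of the benzene ring. A tert-butoxy group and a fluorine stand on neighbouring carbons of that benzene ring, away from the reacting atoms. On the left the negative charge stands on O3 of the carboxylate group. On the right it stands on O8. Two bonds must break, C9-C1 and N10-O8. C1-N10 ends as the triple bond of a cyano group, C9-O3 rises from a single to a double bond, and C9 leaves in carbon dioxide.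

The step drawn here, read from left to right, is a Kemp decarboxylation, in which a 1,2-benzisoxazole-3-carboxylate loses carbon dioxide as the N-O bond breaks, drawn as one step.

What is open? How high is the saddle point of this step? Does that height change with the kind of energy? And from which point is it counted?

We need one convention to begin with. The setting, unless another is named: electronic energy, ωB97M-V/def2-TZVP//B3LYP-D3(BJ)/ma-def2-SVP (with p functions on hydrogen), a conductor-like polarizable continuum model of acetonitrile, with a barrier measured from the reactant at its lowest located minimum; the geometries were optimised in that medium too. On that footing the step has a barrier of 27.7 kcal/mol above the reactant at its lowest located minimum, in electronic energy at ωB97M-V/def2-TZVP//B3LYP-D3(BJ)/ma-def2-SVP (with p functions on hydrogen) in a conductor-like polarizable continuum model of acetonitrile.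

Now go through the kinds of energy. Zero-point energy is the vibrational energy that every molecule keeps even at its lowest vibrational level. With that term in place, the step has a barrier of 24.9 kcal/mol above the reactant at its lowest located minimum, in electronic energy with zero-point energy at ωB97M-V/def2-TZVP//B3LYP-D3(BJ)/ma-def2-SVP (with p functions on hydrogen) in a conductor-like polarizable continuum model of acetonitrile. Enthalpy brings a barrier of 25.4 kcal/mol above the reactant at its lowest located minimum, in enthalpy at ωB97M-V/def2-TZVP//B3LYP-D3(BJ)/ma-def2-SVP (with p functions on hydrogen) in a conductor-like polarizable continuum model of acetonitrile. Free energy in its plain form brings a barrier of 24.6 kcal/mol above the reactant at its lowest located minimum, in free energy (harmonic, 1 atm) at ωB97M-V/def2-TZVP//B3LYP-D3(BJ)/ma-def2-SVP (with p functions on hydrogen) in a conductor-like polarizable continuum model of acetonitrile. The treatment of the low modes comes next, with a barrier of 24.6 kcal/mol above the reactant at its lowest located minimum, in free energy (low modes after Grimme, 1 atm) at ωB97M-V/def2-TZVP//B3LYP-D3(BJ)/ma-def2-SVP (with p functions on hydrogen) in a conductor-like polarizable continuum model of acetonitrile. Then comes the standard state. The harmonic treatment stands at a barrier of 24.6 kcal/mol above the reactant at its lowest located minimum, in free energy (harmonic, 1 M) at ωB97M-V/def2-TZVP//B3LYP-D3(BJ)/ma-def2-SVP (with p functions on hydrogen) in a conductor-like polarizable continuum model of acetonitrile, and the low-mode treatment at a barrier of 24.6 kcal/mol above the reactant at its lowest located minimum, in free energy (low modes after Grimme, 1 M) at ωB97M-V/def2-TZVP//B3LYP-D3(BJ)/ma-def2-SVP (with p functions on hydrogen) in a conductor-like polarizable continuum model of acetonitrile.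

Now the starting point of the count. This step has one reactant, and every number so far counts from that reactant at its lowest located minimum. The path also has a minimum of its own at the reactant end, and from there the step has a barrier of 27.4 kcal/mol above the minimum at the reactant end of the path, in electronic energy at ωB97M-V/def2-TZVP//B3LYP-D3(BJ)/ma-def2-SVP (with p functions on hydrogen) in a conductor-like polarizable continuum model of acetonitrile.

Where does the step lead? The path ends with a reaction energy that comes to -27.6 kcal/mol between the minima at the two ends of the path, in electronic energy at ωB97M-V/def2-TZVP//B3LYP-D3(BJ)/ma-def2-SVP (with p functions on hydrogen) in a conductor-like polarizable continuum model of acetonitrile. The calculation also holds a reaction energy that comes to -26.5 kcal/mol between the minima at the two ends of the path, in electronic energy at B3LYP-D3(BJ)/ma-def2-SVP (with p functions on hydrogen) in a conductor-like polarizable continuum model of acetonitrile.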